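The forecaster pictured a ring of six atoms on seeing the two molecules side by side. What do the drawings themselves allow? The reaction is `[H]/[N:2]=[CH:5]\O.[OH:7][CH:6]=[CH2:9]>>O[CH:5]([NH2:2])[CH2:9][CH:6]=[O:7]`. One molecule holds a carbon-carbon double bond with a hydroxyl group on C6, and the hydrogen of that hydroxyl group is H7. The other molecule holds a carbon-nitrogen double bond, and its carbon C5 also bears a hydroxyl group. To reach the product, C5-C9 forms, N2-H7 forms and O7-H7 breaks. In the drawn structures C9-C6 drops to a single bond, C6-O7 rises to a double bond and C5-N2 drops to a single bond. The names have to be settled next: partner A is `[CH2:9]=[CH:6][OH:7]`, which bears H7, C6, O7 and C9, and partner B is `[H]/[N:2]=[CH:5]\O`, which bears N2 and C5.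

What did the forecaster make of the groups? The forecaster reasoned that the hydroxyl group on C5 would feed electrons into the carbon-nitrogen double bond and should weaken C5 as an electrophile. It reasoned that this should push up the cost of making the carbon-carbon bond. The forecaster judged the other molecule to be only a fair nucleophile, and it expected the ring to close without special cost. From these thoughts the forecaster guessed its barrier. On the geometry, the forecaster expected the carbon-carbon bond to run on while the proton would stay behind. It pictured H7 still held by O7 with only a small stretch, and it expected the distance to N2 to remain long. The forecaster held that the carbon coordinate would stand midway and that the proton coordinate would stand nearer the start, so it guessed a central transition state overall.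

What has to be known to test this? The geometry of the saddle point comes up at once. The calculation gives C5-C9 at 2.48 Å and N2-H7 at 1.12 Å and O7-H7 at 1.45 Å at the transition state. For scale, the ends of the path are needed too. The calculation places O7-H7 at 0.99 Å at the reactant end of the path, and it places N2-H7 at 1.02 Å at the product end of the path beside C5-C9 at 1.57 Å.

Lengths alone do not say how much of a bond exists, so a second yardstick is needed, and its definition must be given: the charges are IAO charges and the bond orders are of Wiberg's kind, in the IAO basis, at B3LYP-D3(BJ)/def2-SVP. By that yardstick the calculation finds that C5-C9 has made 28% of its change in bond order at the transition state. For the two bonds to the proton it finds that N2-H7 has made 65% of its change in bond order and that O7-H7 has made 68% of its change in bond order. How do carbon and proton stand against each other? At the transition state, C5-C9 is less advanced than N2-H7, and at the transition state, C5-C9 is less advanced than O7-H7. Over the whole route, along the path C5-C9 lags behind N2-H7. The forecaster's guess that the carbon-carbon bond would run ahead of the proton does not hold. Is there an intermediate anywhere? According to the calculation, the path has a single stage. And the overall position of the saddle point? The calculation finds that on average the three forming and breaking bonds stand at 54% of their change in bond order at the transition state.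

Which way does charge move between the two molecules? The calculation reports that partner A has taken up 0.19 e of charge at the transition state.

Now the height, and here the convention must be fixed: unless something else is named, an energy here is an electronic energy at ωB97M-V/def2-TZVP on geometries from B3LYP-D3(BJ)/def2-SVP in the gas phase, and a barrier is counted from the separated molecules. The calculation gives a 17.5 kcal/mol barrier in electronic energy above the separated molecules at ωB97M-V/def2-TZVP//B3LYP-D3(BJ)/def2-SVP in the gas phase. What does it cost to bend each molecule into its shape at the saddle point? According to the calculation, the electronic distortion energy of partner B at B3LYP-D3(BJ)/def2-SVP in the gas phase, 7.6 kcal/mol, is smaller than that of partner A, 65.8 kcal/mol. Against that cost the calculation sets an electronic interaction energy of -64.6 kcal/mol between the two distorted partners at the transition state at B3LYP-D3(BJ)/def2-SVP in the gas phase.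

The guesses can now be taken one by one. On the height: the blind forecast of 24.0 kcal/mol for the barrier in electronic energy above the separated molecules at ωB97M-V/def2-TZVP//B3LYP-D3(BJ)/def2-SVP in the gas phase came out 6.5 kcal/mol too high. On the bond being made to nitrogen: the blind forecast of 1.40 Å for N2-H7 at the transition state came out 0.28 Å too long. On the bond being given up by oxygen: the forecast of 1.10 Å for O7-H7 came out 0.35 Å too short. On the place of the saddle point along the route: the blind forecast that the transition state would be central holds: the transition state is central.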